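`C/[N+:8]([CH2-:6])=[CH:4]\C#N.N#C[C:2]#[CH:7]`

I list the bond changes before anything else. C4-C2 forms. C6-C7 forms. Those are the two new bonds, and nothing in the drawing breaks outright.

Now the molecules. One partner is `C/[N+:8]([CH2-:6])=[CH:4]\C#N`. N8 sits in the middle with a formal positive charge and a methyl group. C6 is the methylene end and carries the formal negative charge. C4 is the other end, drawn with a double bond to N8, and it bears a cyano group. The other partner is `N#C[C:2]#[CH:7]`. C2 carries a cyano group, C7 carries only a hydrogen, and a triple bond joins them. The product is `C[N:8]1[CH2:6][CH:7]=[C:2](C#N)[C@H:4]1C#N`.

I check the connectivity. C6 goes to C7, the unsubstituted alkyne carbon. C4 goes to C2, so the two carbons with cyano groups become neighbours. The product ring is N8, C6, C7, C2, C4, a ring of five atoms. C2-C7 drops to a double bond. In the product N8 is neutral and all its bonds are drawn single.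

That leaves me with questions. Do the two new bonds change together or one after the other? Where on the path does the transition state lie? How high is the climb? How does the molecule look near the product end?

I need conventions before I read any number. For bonding, the charges are IAO charges and the bond orders are of Wiberg's kind, in the IAO basis. For energies, barriers are counted from the complex of the two partners; unless something else is named they are given in electronic energy, in the gas phase, at B3LYP-D3(BJ)/def2-SVP.

I take the sequence question now. In the calculation, along the path C6-C7 changes before C4-C2. I add a marker for each bond. C6-C7 is half changed at 37% of the stretch of the path in which the bonds change. C4-C2 is half changed at 63% of that stretch.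

Next, the position of the saddle point. I find that the transition state lies at 16% of that stretch. On its character, judged by how far the bond changes have come, the transition state is early.

Now the height. The computed path has a 1.3 kcal/mol barrier in electronic energy above the complex of the two partners at B3LYP-D3(BJ)/def2-SVP in the gas phase. The second level, on the same geometries, yields a 2.8 kcal/mol barrier in electronic energy above the complex of the two partners at ωB97M-V/def2-TZVP//B3LYP-D3(BJ)/def2-SVP in the gas phase.

I want to see the molecule at a point beyond the saddle. What I look at there is the pair of carbon-carbon distances, one at the methylene end and one at the cyano-bearing end, each with its bond order. 25% into the stretch of the path in which the bonds change, the electronic energy at B3LYP-D3(BJ)/def2-SVP in the gas phase stands at 0.7 kcal/mol above the complex of the two partners; C4-C2 is 2.63 Å long (bond order 0.18), C6-C7 is 2.23 Å long (0.35).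

Does the path pause anywhere on the way to the ring? On that, the path runs in one stage.

I move on to the product end. The things to watch are the same two distances, their bond orders, and where the energy stands against the complex. 98% into the stretch of the path in which the bonds change, the electronic energy at B3LYP-D3(BJ)/def2-SVP in the gas phase stands at 54.7 kcal/mol below the complex of the two partners; C4-C2 is 1.69 Å long (bond order 0.86), C6-C7 is 1.54 Å long (0.99).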